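The azide `Clc1ccc([N:1]=[N+:8]=[N-:2])cc1` carries a para-chlorophenyl ring on N1, with N8 in the middle of the chain and N2 at its free end. The alkyne `CCO[C:3]#[CH:7]` carries an ethoxy group on C3 and a hydrogen on C7. The step as drawn is `Clc1ccc([N:1]=[N+:8]=[N-:2])cc1.CCO[C:3]#[CH:7]>>CCO[c:3]1[n:2][n:8][n:1](-c2ccc(Cl)cc2)[cH:7]1`. The step drawn here, read from left to right, is a 1,3-dipolar cycloaddition of an azide to an alkyne. Two new bonds form, N1-C7 and N2-C3. The product `CCO[c:3]1[cH:7][n:1](-c2ccc(Cl)cc2)[n:8][n:2]1` has a five-membered ring. In it, N1 with its aryl ring is joined to C7 with its hydrogen, and N2 is joined to C3 with its ethoxy group.

The forecaster reasoned that the ethoxy group on C3 would raise the occupied pi level of the alkyne and place its largest coefficient on C7. It reasoned that the chlorophenyl ring on N1 would stabilise the empty level of the azide, but mistakenly put the largest coefficient of that level on N1, when the end with the larger coefficient is in fact the terminal N2. From that mistaken premise the forecaster concluded that C7 and N1 would pair up in the best orbital match, and that this would bring the barrier somewhat below that of an unactivated alkyne. The azide would still have to bend and the alkyne to distort, so the step should not be fast. The reaction energy should be strongly negative. The forecaster argued that two pi bonds would become two sigma bonds, that a triazole ring would appear and that the high-energy azide unit would go. It also assumed that gas-phase electronic energies without zero-point or thermal corrections would make the figure larger.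

Unless something else is named, barriers are counted from the separated molecules and given in electronic energy, in the gas phase, at ωB97M-V/def2-TZVP//B3LYP-D3(BJ)/def2-SVP. The calculation gives a 22.3 kcal/mol barrier at ωB97M-V/def2-TZVP//B3LYP-D3(BJ)/def2-SVP in the gas phase, in electronic energy, above the separated molecules. The blind forecast of 22.5 kcal/mol for the barrier in electronic energy above the separated molecules at ωB97M-V/def2-TZVP//B3LYP-D3(BJ)/def2-SVP in the gas phase lies 0.2 kcal/mol over the calculated value and counts as a hit.

What does the choice of level do to this saddle point? Level after level on the same structures (the saddle point and the minima on both sides, from B3LYP-D3(BJ)/def2-SVP), the barrier in electronic energy above the separated molecules in the gas phase reads 15.4 kcal/mol at B3LYP-D3(BJ)/def2-SVP, 22.5 kcal/mol at M06-2X/6-311+G(d,p), 25.1 kcal/mol at M06-2X/def2-TZVP, 16.0 kcal/mol at PBE0-D3(BJ)/def2-SVP and 22.3 kcal/mol at ωB97M-V/def2-TZVP. Set against the level that made the geometries, from B3LYP-D3(BJ)/def2-SVP to M06-2X/6-311+G(d,p)//B3LYP-D3(BJ)/def2-SVP the barrier, counted from the separated molecules, rises by 7.1 kcal/mol; both barriers are in electronic energy in the gas phase. In the same comparison, from B3LYP-D3(BJ)/def2-SVP to M06-2X/def2-TZVP//B3LYP-D3(BJ)/def2-SVP the barrier, counted from the separated molecules, rises by 9.7 kcal/mol; both barriers are in electronic energy in the gas phase. Likewise, from B3LYP-D3(BJ)/def2-SVP to PBE0-D3(BJ)/def2-SVP//B3LYP-D3(BJ)/def2-SVP the barrier, counted from the separated molecules, moves by 0.6 kcal/mol: the two values count as about the same; both barriers are in electronic energy in the gas phase.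

Two solvents remain, each in two continuum models. For the first, going from the gas phase to a conductor-like polarizable continuum model of acetonitrile at B3LYP-D3(BJ)/def2-SVP, in electronic energy, raises the barrier, counted from the separated molecules, by 2.2 kcal/mol. In its second model, going from the gas phase to the SMD (solvation model based on density) continuum model of acetonitrile at B3LYP-D3(BJ)/def2-SVP, in electronic energy, moves the barrier, counted from the separated molecules, by 0.8 kcal/mol: the two values count as about the same. For the other solvent, going from the gas phase to a conductor-like polarizable continuum model of toluene at B3LYP-D3(BJ)/def2-SVP, in electronic energy, raises the barrier, counted from the separated molecules, by 1.3 kcal/mol, and going from the gas phase to the SMD (solvation model based on density) continuum model of toluene at B3LYP-D3(BJ)/def2-SVP, in electronic energy, moves the barrier, counted from the separated molecules, by 0.4 kcal/mol: the two values count as about the same.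

The step leads to the ring. The path has a -75.0 kcal/mol reaction energy at ωB97M-V/def2-TZVP//B3LYP-D3(BJ)/def2-SVP in the gas phase, in electronic energy, between the minima at the two ends of the path. The calculation also gives a -72.8 kcal/mol reaction energy at B3LYP-D3(BJ)/def2-SVP in the gas phase, in electronic energy, between the minima at the two ends of the path. It further yields a -79.1 kcal/mol reaction energy at ωB97M-V/def2-TZVP//B3LYP-D3(BJ)/def2-SVP in the gas phase, in electronic energy, between the separate, relaxed molecules of the two sides. The blind forecast of -56.0 kcal/mol for the reaction energy in electronic energy between the separate, relaxed molecules of the two sides at ωB97M-V/def2-TZVP//B3LYP-D3(BJ)/def2-SVP in the gas phase lies 23.1 kcal/mol over the calculated value.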